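Start with what the drawings show. One partner is `[CH2:6]=[O+:1][O-:8]`: a methylene carbon, C6, doubly bonded to an oxygen, O1, that carries a formal positive charge, and beyond it a terminal oxygen, O8, with a formal negative charge. The other partner is `CC(C)/[CH:3]=[CH:7]/[N+](=O)[O-]`, an alkene with trans geometry. Its carbon C3 bears an isopropyl group and its carbon C7 bears a nitro group. The product is `CC(C)[C@@H:3]1[CH2:6][O:1][O:8][C@H:7]1[N+](=O)[O-]`, a saturated five-membered ring that holds three carbons and two neighbouring oxygens, with the isopropyl and nitro groups on adjacent ring carbons.

Reading across the arrow, the bookkeeping is short. C6-C3 forms, which ties the methylene carbon to the carbon with the isopropyl group. O8-C7 forms, which ties the terminal oxygen to the carbon with the nitro group. C6-O1 drops to a single bond, and C3-C7 drops to a single bond. The formal charges on O1 and O8 are gone in the product. The transition state located for this ring closure has the exo shape.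

That leaves the questions a drawing cannot settle. How high is the barrier? Where along the path does the transition state lie? How long are the two new bonds at that stage, and where do they stand once the energy is on its way to the product? Is there any stop along the way?

Two conventions are needed to follow the path. On energies: unless something else is named, an energy here is an electronic energy at B3LYP-D3(BJ)/def2-SVP in the gas phase, and a barrier is counted from the complex of the two partners. On bonding: the bond orders are of Wiberg's kind, in the IAO basis and the charges are IAO charges.

Walk in from the reactant end and look at the two gaps that have to close, the carbon-carbon one and the oxygen-carbon one. In the calculation, 25% into the stretch of the path in which the bonds change, the electronic energy at B3LYP-D3(BJ)/def2-SVP in the gas phase stands at 1.9 kcal/mol above the complex of the two partners; C6-C3 is 2.38 Å long (bond order 0.22), O8-C7 is 2.35 Å long (0.18). The top of the hill is close by: the transition state comes at 28% of the stretch of the path in which the bonds change, and judged by how far the bond changes have come, the transition state is early. What must be paid to get there is a barrier of 2.0 kcal/mol in electronic energy above the complex of the two partners at B3LYP-D3(BJ)/def2-SVP in the gas phase. On the same geometries, the second method returns a barrier of 3.4 kcal/mol in electronic energy above the complex of the two partners at ωB97M-V/def2-TZVP//B3LYP-D3(BJ)/def2-SVP in the gas phase.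

As for a possible stop on the way, the path has a single stage. For the pace of each new bond there are two markers. For the carbon-carbon bond, C6-C3 reaches half of its change at 47% of the stretch of the path in which the bonds change. For the oxygen-carbon bond, O8-C7 reaches half of its change at 58% of that stretch.

Now move on past the saddle point toward the ring and look again at the same two contacts, this time beside the energy. Here the computed path has this to show: 76% into the stretch of the path in which the bonds change, the electronic energy at B3LYP-D3(BJ)/def2-SVP in the gas phase stands at 23.7 kcal/mol below the complex of the two partners; C6-C3 is 1.70 Å long (bond order 0.87), O8-C7 is 1.82 Å long (0.74).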